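`[CoH:1]<-1(<-[C-]#[O+])(<-[C-]#[O+])(<-[C-:4]#[O+])<-[CH2:3]=[CH:2]1c1nc2n(Cc3ccccc3)cnc2c(Cl)n1`

The organic partner is a vinyl group on a purine ring that also carries a chlorine and a benzyl group; its C2-C3 double bond sits side-on on Co1, which also holds the hydride H1. The step reads: `[CoH:1]<-1(<-[C-]#[O+])(<-[C-]#[O+])(<-[C-:4]#[O+])<-[CH2:3]=[CH:2]1c1nc2n(Cc3ccccc3)cnc2c(Cl)n1>>[Co:1](<-[C-]#[O+])([C@H:2](c1nc2c(ncn2Cc2ccccc2)c(n1)Cl)[CH3:3])(<-[C-:4]#[O+])<-[C-]#[O+]`. What happens here is an insertion of an alkene into a cobalt-hydrogen bond that gives the branched alkyl. In the starting complex Co1 bears three carbon monoxide ligands.

The forecaster was given the drawing, the kind of step, the method and a note on the starting form, and no number. The forecaster reasoned that the alkene had to turn until C3 eclipsed the hydride, a cheap motion that still weakened back-donation and added to the climb. It judged that the electron-poor ring made the alkene a good acceptor, held firmly at the start, which raised the barrier slightly. It reasoned that the carbonyl C4, opposite H1, made the hydride mobile and helped it migrate. It expected transfer to the terminal carbon C3 to be easy, with the ring supporting the new bond from the metal to C2 and the benzyl group too remote to matter. The forecaster expected a low barrier, as cobalt hydride insertions are usually easy. It judged the step moderately downhill, with the new carbon-hydrogen bond balancing the lost alkene hold and an agostic contact from the new methyl group recovering some energy. It pictured the saddle point as a tight arrangement with H1 still near the metal, Co1-H1 stretched only modestly and C3-H1 long but partly formed.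

The source of energies and structures is the neural network potential OrbMol v2; OrbMol v2 was fitted to ωB97M-V/def2-TZVPD, and a small network taught at that level on like steps corrected energies and geometries alike. All three points were computed with paired spins, as a singlet. Barriers are counted from the starting form, in gas-phase electronic energy. The insertion passes over a 7.0 kcal/mol barrier. One initial conformer stands behind the barrier. For the barrier the forecast was 12.0 kcal/mol, 5.0 kcal/mol too high. The step ends 2.5 kcal/mol below its start and faces a return barrier of 9.5 kcal/mol. The guess for end minus start, -5.0 kcal/mol, proved 2.5 kcal/mol too low.

Co1 ends on C2, and C3 ends as a methyl group. C3-H1 forms, and Co1-H1 and Co1-C3 pass into an agostic contact. C3-H1 runs from 1.71 Å in the transition state to 1.16 Å after the step; the guess of 1.65 Å for C3-H1 in the transition state ended up 0.06 Å too short. Before the step Co1-H1 is 1.47 Å, at the transition state 1.49 Å, after the step 1.75 Å; for Co1-H1 in the transition state the guess came to 1.55 Å, 0.06 Å too long. Co1-C3 goes from 2.05 Å through 2.12 Å in the transition state to 2.21 Å. Before the step C2-C3 is 1.40 Å, at the transition state 1.40 Å, after the step 1.50 Å. Co1-C2 goes from 2.08 Å at the saddle point to 1.98 Å after the step. The angle Co1-H1-C3 measures 82° in the transition structure, and the angle C2-Co1-H1 measures 86° at the saddle. Before the step Co1-C4 is 1.84 Å, at the transition state 1.80 Å, after the step 1.80 Å. At the start the alkene lies across the line from Co1 to H1, and at the transition state it is still partly turned. At the start C4 stands opposite H1 on Co1, and at the end it stands beside H1. It is not drawn, but at the end H1 and C3 are still held by Co1, an agostic contact.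

Zero-point energy is missing from the electronic energies, while a hydrogen moves in this step. One arrangement of the ligands was computed, and no other reactive group of the molecule was tested. Only this one step of the cycle was computed. Which carbon ends on cobalt was set by the drawing and not found by the calculation.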